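Which bonds are made and broken in `CC(=O)[CH:8]=[N+:5]=[N-:4].CCO[C:1](C)=[CH2:2]>>CCO[C@@:1]1(C)[N:4]=[N:5][C@@H:8](C(C)=O)[CH2:2]1`, and what sits at the reacting atoms?

The bonds to be made are C8-C2 and N4-C1. No bond is lost outright: C8-N5 drops to a single bond, and C2-C1 drops to a single bond as well.

The step drawn here, read from left to right, is a 1,3-dipolar cycloaddition of a diazo compound to an alkene.

Take the left side. The diazo compound `CC(=O)[CH:8]=[N+:5]=[N-:4]` has a chain of three atoms, C8, N5 and N4, with a formal positive charge on the central N5 and a formal negative charge on the terminal N4. C8 carries one hydrogen and an acetyl group. The alkene `[CH2:2]=[C:1](C)OCC` has its double bond between C1 and C2. C1 bears an ethoxy group and a methyl group, and C2 is a methylene end with two hydrogens.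

On the right side stands one molecule, `CCO[C@:1]1(C)[CH2:2][C@H:8](C(C)=O)[N:5]=[N:4]1`, with a five-membered ring of C1, N4, N5, C8 and C2. N5-N4 is drawn as a double bond in this ring, and the formal charges are gone. C1 has four different neighbours: N4, C2, the ethoxy oxygen and the methyl carbon. C8 has N5, C2, its hydrogen and the acetyl carbon. Both are drawn as stereocentres of defined configuration.

Both levels are run on one set of geometries, from B3LYP-D3(BJ)/def2-SVP; the comparison is of electronic energies in the gas phase; reaction energies are differences between the separate, relaxed molecules of the two sides. From M06-2X/def2-TZVP to ωB97M-V/def2-TZVP this step's reaction energy goes from -25.7 kcal/mol to -30.5 kcal/mol: the reaction energy shifts by -4.8 kcal/mol. In this class, with 719 steps counted, the median shift is -4.3 kcal/mol, with eight of ten between -4.9 kcal/mol and -3.6 kcal/mol; among those counted, this step lies inside that span. On a further step of the class, take 4.3 kcal/mol off its reaction energy at M06-2X/def2-TZVP to estimate the one at ωB97M-V/def2-TZVP, usually to within 0.7 kcal/mol (how far the span above reaches from its median); it is the shift's spread that the margin measures: how near either level comes to the true value is another matter. This step by the rule: -25.7 kcal/mol less 4.3 kcal/mol comes to -30.0 kcal/mol; at ωB97M-V/def2-TZVP the calculation gives -30.5 kcal/mol, a gap of 0.5 kcal/mol, inside the margin.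

How often such an estimate holds was counted on some computed cases of the class; for further cases it may hold less often.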